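Here is the reaction, `C[SiH:1](C)[O:5]/[CH:2]=[CH:9]\[C:8](c1c(F)c(F)c(F)c(F)c1F)=[O:4]>>C[SiH:1](C)[O:4]/[C:8](c1c(F)c(F)c(F)c(F)c1F)=[CH:9]\[CH:2]=[O:5]`, and the two bonds to settle are O4-Si1, which has to form, and O5-Si1, which has to break. As drawn, from left to right, this step is a 1,5-shift of a silyl group between the two oxygens of a silyl enol ether of a 1,3-dicarbonyl compound.

What does the reactant look like? Start at silicon. Si1 carries two methyl groups and one hydrogen, and its fourth bond goes to O5. O5 is joined to C2, a carbon with one hydrogen, and C2 is double-bonded to C9, which also bears one hydrogen. Across that double bond, O5 and C8 are drawn on the same side. C8 is a carbonyl carbon: it holds O4 by a double bond, and its third neighbour, beside C9 and O4, is a pentafluorophenyl ring, a six-membered carbon ring in which each of the five carbons beyond the point of attachment bears a fluorine.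

How are the two oxygens related? They stand at the two ends of one chain, O5, C2, C9, C8, O4, with three carbons between them, and O4 has no bond to silicon in the reactant. Which bonds change besides the two at silicon? Four others, all along that chain. C8-C9 rises to a double bond, and C2-O5 rises to a double bond. O4-C8 drops to a single bond, and C9-C2 drops to a single bond. Si1 keeps both methyl groups and its hydrogen, and the fluorinated ring stays on C8 with every carbon-fluorine bond in place.

And what is new in the product? Silicon is now bonded to O4, C8 is the enol carbon that bears O4 and the ring, and C2 is an aldehyde carbon. Across the new double bond, O4 and C2 are drawn on the same side.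

Counted from the reactant at its lowest located minimum; in this class one molecule passes through the saddle point; all at B3LYP-D3(BJ)/def2-SVP, geometries and harmonic frequencies too, as an ideal gas at 298.15 K and 1 atm. From electronic to Gibbs free energy a barrier adds three changes: zero-point energy, thermal enthalpy, and entropy times minus the temperature. In electronic energy 9.0 kcal/mol, in free energy 11.2 kcal/mol: this reaction's correction comes to +2.2 kcal/mol. By itself the entropy term is +3.0 kcal/mol: on one molecule's way to the saddle point, translation and nearly all rotation stay as they were. 106 reactions of the class are counted: their median correction is +1.2 kcal/mol, and four of five run from +0.4 kcal/mol to +2.2 kcal/mol; here it lies at the upper end of that range. For a further reaction of the class: its electronic barrier plus 1.2 kcal/mol, margin 1.0 kcal/mol: enough in at least four of five counted reactions. This reaction's own sum, 10.2 kcal/mol, misses the computed 11.2 kcal/mol by 1.0 kcal/mol: inside the margin.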